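`C[C:2]([CH:9]=[CH2:3])=[CH2:7].O=C/[CH:5]=[CH:1]/C(F)(F)F`

I start with the ring in which the bonds change. At the saddle point the reacting atoms C3, C9, C2, C7, C5 and C1 form a ring of six atoms. The shape there is exo, and the diene is s-cis.

Now the two molecules. The diene is `C[C:2]([CH:9]=[CH2:3])=[CH2:7]`. Its methyl group stands on C2, and C3 and C7 are its two methylene ends. The other molecule is `O=C/[CH:5]=[CH:1]/C(F)(F)F`. Here C1 bears the trifluoromethyl group and C5 bears the aldehyde group.

I go through the bonds one at a time. C3-C1 forms. C7-C5 forms. That closes the cyclohexene `C[C:2]1=[CH:9][CH2:3][C@H:1](C(F)(F)F)[C@@H:5](C=O)[CH2:7]1`. Inside the diene, C3-C9 drops to a single bond. C2-C7 drops to a single bond. Between them, C9-C2 rises to a double bond. In the other molecule, C1-C5 drops to a single bond. Two bonds form and none breaks. I commit to that.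

Now I need energies, and a convention comes with them: the level is B3LYP-D3(BJ)/def2-SVP in the gas phase and the energies are given in electronic energy, unless something else is named; a barrier is counted from the separated molecules. The saddle point and the minima on both sides were optimised there, and the other levels are single points on those structures.

How high is the climb to this saddle point? The geometry's own level yields a barrier in electronic energy above the separated molecules at B3LYP-D3(BJ)/def2-SVP in the gas phase that comes to 6.2 kcal/mol. What does the ring closure give back? The answer is a reaction energy of -50.5 kcal/mol in electronic energy between the separate, relaxed molecules of the two sides at B3LYP-D3(BJ)/def2-SVP in the gas phase.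

What does the next level say of the same step? With the same basis set comes a barrier in electronic energy above the separated molecules at PBE0-D3(BJ)/def2-SVP//B3LYP-D3(BJ)/def2-SVP in the gas phase that comes to 4.5 kcal/mol. As for the shift, going from B3LYP-D3(BJ)/def2-SVP to PBE0-D3(BJ)/def2-SVP//B3LYP-D3(BJ)/def2-SVP, in electronic energy in the gas phase, lowers the barrier, counted from the separated molecules, by 1.6 kcal/mol. Beside it stands a reaction energy of -61.1 kcal/mol in electronic energy between the separate, relaxed molecules of the two sides at PBE0-D3(BJ)/def2-SVP//B3LYP-D3(BJ)/def2-SVP in the gas phase.

One level remains. It returns a barrier in electronic energy above the separated molecules at M06-2X/6-311+G(d,p)//B3LYP-D3(BJ)/def2-SVP in the gas phase that comes to 10.8 kcal/mol. For the product side I note a reaction energy of -51.4 kcal/mol in electronic energy between the separate, relaxed molecules of the two sides at M06-2X/6-311+G(d,p)//B3LYP-D3(BJ)/def2-SVP in the gas phase. Against the geometry's own level, going from B3LYP-D3(BJ)/def2-SVP to M06-2X/6-311+G(d,p)//B3LYP-D3(BJ)/def2-SVP, in electronic energy in the gas phase, raises the barrier, counted from the separated molecules, by 4.7 kcal/mol.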